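The forecaster began with this reaction: `Cc1cccc(C)c1-c1cccc(COc2ccc(C[C@H](F)[C:7](=O)[O-:8])cc2)c1.Fc1ccc([CH2:1][Br:6])cc1>>Cc1cccc(C)c1-c1cccc(COc2ccc(C[C@H](F)[C:7](=O)[O:8][CH2:1]c3ccc(F)cc3)cc2)c1.[Br-:6]`. The forecaster thought at once of a carboxylate oxygen attacking C1 from the back while bromide leaves. The reaction is a substitution of halide by a carboxylate.

What would help this step, and what would hinder it? The forecaster reasoned that bromide should be an excellent leaving group. It argued that the step should release energy, because a localised carboxylate charge would be traded for a covalent ester bond and a weakly basic halide. It also expected the benzylic ring to give support through conjugation.

What might stand against these features? The forecaster reasoned that the fluorine beside the carboxylate would pull charge away, so the oxygen would be a somewhat weaker nucleophile. It judged that a delocalised carboxylate should be less reactive than an alkoxide. It assumed that contacts with the benzylic hydrogens and the aromatic framework would bind the partners, and that some of this binding would be given up at the transition state. The forecaster concluded that the helping features would be partly offset, and it guessed a single height for the barrier.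

What should the two changing bonds look like at the top? The forecaster reasoned that a step releasing energy should have a fairly early transition state. It thought that benzylic centres would give loose structures. It expected the carbon-bromine bond to be stretched, and it expected the new oxygen-carbon bond to be long beside the one in the ester.

On what footing do the numbers stand? Geometries and energies were computed with OrbMol v2, a neural network potential. The zero is the complex of the two partners, the scale gas-phase electronic energy, save where noted.

How high is the step, then? The climb comes out as a barrier of 12.3 kcal/mol, and the blind forecast of 11.0 kcal/mol for the barrier was 1.3 kcal/mol too low. Only one starting conformer was followed.

What is the shape around C1? The atoms O8, C1 and Br6 make an angle O8-C1-Br6 of 167° at the transition state.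

How much bonding is present at the saddle point? Wiberg bond orders and charges come from GFN2-xTB. The structure carries an O8-C1 bond order of 0.28 at the transition state beside a C1-Br6 bond order of 0.51. The carboxylate oxygen has a second bond to consider, and the saddle point shows a C7-O8 bond order of 1.41.

Has charge moved between the partners? The substrate has given up charge at the transition state, and the fluorobenzyl bromide has taken up charge at the transition state.

What remains is the pair of distances, each to be checked on its own. For the new bond, the optimised structure has an O8-C1 distance of 2.07 Å at the transition state, and the forecast of 2.08 Å for O8-C1 was 0.01 Å too long. The product has an O8-C1 distance of 1.45 Å at the product end of the path.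

Now the bond that breaks. The reactant has a C1-Br6 distance of 1.99 Å at the reactant end of the path. The saddle point shows a C1-Br6 distance of 2.45 Å at the transition state, and the forecast of 2.35 Å for C1-Br6 was 0.10 Å too short. The potential was fitted to reproduce ωB97M-V/def2-TZVPD.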